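Question: how high is the barrier for the break-up of `C=[C:4]1[O:9][CH2:5]O[N:7]1C` into `CN1CO1` and `C=C=O`, and what does its transition state look like?

On seeing the structures, the forecaster thought of a retro-cycloaddition that expels the ketene. As drawn, the reactant is a ring of five atoms. C4 carries an exocyclic methylene group and is bonded to both O9 and N7. C5 is a methylene group between O9 and the second ring oxygen, and that oxygen is bonded to N7, which bears a methyl group. To reach the products, C5-O9 breaks, N7-C4 breaks, and C5-N7 forms. N7, the second ring oxygen and C5 then make up a ring of three atoms, while C4, O9 and the methylene group leave as the other fragment. The labelled reaction is `C=[C:4]1[O:9][CH2:5]O[N:7]1C>>C[N:7]1O[CH2:5]1.C=[C:4]=[O:9]`.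

The forecaster reasoned that a small ring with two heteroatoms has to be built in this step. It expected that part of the price of that ring would already be paid at the saddle point. The forecaster argued that two sigma bonds are given up for one sigma bond and one further pi bond, so the products should lie above the reactant in energy. From that the forecaster inferred a high barrier, and it expected a late transition state whose geometry would look like the products. On the lengths, the forecaster thought that the nitrogen lone pair could begin to bond to C5 while the bond from C5 to O9 stretches. It expected positive character at C5 to be steadied by the neighbouring ring oxygen. The forecaster pictured a saddle point where C5-O9 would be clearly stretched and C5-N7 would already be drawn in toward bonding distance.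

Now to the calculation, geometry to begin with. The reacting atoms C4, O9, C5 and N7 form a ring of four atoms at the saddle point. The bond to be made is C5-N7, and the optimised saddle point has a C5-N7 distance of 1.81 Å at the transition state, to be set against a C5-N7 distance of 1.42 Å at the product end of the path. For this contact, the blind forecast of 1.95 Å for C5-N7 at the transition state is 0.14 Å longer than the calculated value and counts as a hit. The next bond to ask about is C5-O9. It starts from a C5-O9 distance of 1.42 Å at the reactant end of the path, and the saddle point shows a C5-O9 distance of 2.32 Å at the transition state. The forecast of 2.05 Å for C5-O9 is 0.27 Å shorter than the calculated value. The remaining bond of the set, N7-C4, goes from an N7-C4 distance of 1.41 Å at the reactant end of the path to an N7-C4 distance of 1.51 Å at the transition state.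

How far has each bond come in terms of electrons? A word on the measures used: the charges are IAO charges and the bond orders are of Wiberg's kind, in the IAO basis, at B3LYP-D3(BJ)/def2-SVP. By that measure C5-O9 has made 78% of its change in bond order at the transition state, and C5-N7 has made 51% of its change in bond order. For the bond that ties the ketene carbon to nitrogen, N7-C4 has made 20% of its change in bond order. The link inside the departing fragment appears as C4-O9 with a bond order of 1.43. The charges can be followed on the departing oxygen, which goes from O9 with a charge of -0.34 e at the reactant end of the path to O9 with a charge of -0.53 e at the transition state. As for the sequence, along the path C5-O9 changes before N7-C4, and the path has a single stage. The spread among the bonds is condensed into a synchronicity of 0.71 at the transition state. Over the whole set, the three forming and breaking bonds have made 50% of their change in bond order on average at the transition state. Regarding where the saddle point sits on the path, the blind forecast that the transition state would be late does not hold: the saddle point is central.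

That leaves the energies. The convention comes beforehand: energies are given in electronic energy at ωB97M-V/def2-TZVP//B3LYP-D3(BJ)/def2-SVP in the gas phase, unless something else is named, and a barrier is counted from the minimum at the reactant end of the path. The two ends of the path are separated by a reaction energy in electronic energy between the minima at the two ends of the path at ωB97M-V/def2-TZVP//B3LYP-D3(BJ)/def2-SVP in the gas phase that comes to 26.8 kcal/mol. The climb to the saddle point comes out as a barrier in electronic energy above the minimum at the reactant end of the path at ωB97M-V/def2-TZVP//B3LYP-D3(BJ)/def2-SVP in the gas phase that comes to 71.0 kcal/mol. On that height, the blind forecast of 49.0 kcal/mol for the barrier in electronic energy above the minimum at the reactant end of the path at ωB97M-V/def2-TZVP//B3LYP-D3(BJ)/def2-SVP in the gas phase lies 22.0 kcal/mol under the calculated value.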